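`C[NH:9][CH2:6][C:1](N)(N)[NH:3]N`

Notes on the nitrogen swap across two neighbouring carbons. C1 carries three nitrogens: two amino groups and N3, which bears a further amino group, so N3 is one end of a hydrazine unit. Next to it sits C6, a methylene carbon carrying N9, and N9 bears a methyl group. The step as drawn is `C[NH:9][CH2:6][C:1](N)(N)[NH:3]N>>C[NH:9][C:1](N)(N)[CH2:6][NH:3]N`. C1-N3 breaks and C6-N9 breaks, while C1-N9 forms and C6-N3 forms. C1 keeps its two amino groups and C6 stays a methylene. The reacting atoms form a ring of four atoms at the transition state.

From the structures one would expect a lopsided exchange. The forecaster reasoned that loss of N3 would leave a cation on C1 stabilized by its two amino groups. It mistakenly thought that a hydrazine nitrogen would depart easily, though an unprotonated one is a poor leaving group. The forecaster judged C6-N9 the worse bond to loosen first because C6 would have nothing to stabilize positive charge. The forecaster expected C1-N3 to stretch first and N9 to swing across from C6 to C1 next, with N3 closing onto C6 only after that. Staggered changes of that kind should give a path in two stages through one saddle. That saddle should sit roughly midway through the reorganization. The forecaster argued that the help at C1 would lower the cost and that the four-centre geometry would still charge for the exchange. It guessed a figure for the barrier from those two.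

Now the path. Barriers are counted from the minimum at the reactant end of the path; unless something else is named they are given in electronic energy, in the gas phase, at B3LYP-D3(BJ)/def2-SVP. The charges are IAO charges and the bond orders are of Wiberg's kind, in the IAO basis. Start with C1-N3 and C6-N9. 24% into the stretch of the path in which the bonds change, the electronic energy at B3LYP-D3(BJ)/def2-SVP in the gas phase stands at 47.5 kcal/mol above the minimum at the reactant end of the path; C1-N9 is 2.52 Å long (bond order 0.03), C6-N3 is 2.38 Å long (0.04), C1-N3 is 2.18 Å long (0.54), C6-N9 is 1.58 Å long (0.92).

Do the bonds change together or one after the other? Along the path C1-N9 lags behind C1-N3, and along the path C6-N3 lags behind C1-N3. Next, the pair C1-N3 and C6-N9. The blind forecast that C1-N3 would change before C6-N9 along the path has the numbers leaning in its favour: they put C1-N3 ahead, though not by enough on every measure for a firm call. The forecast that the path would run in two stages does not hold: the path runs in one stage.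

Where does the transition state lie? The transition state lies at 47% of the stretch of the path in which the bonds change. The blind forecast that the transition state would be central holds: judged by how far the bond changes have come at the transition state, 50% on average (under 40% early, over 60% late), the transition state is central; the per cent of the stretch says where it lies on the way, which is another measure.

How high is the saddle? The calculation puts it at a barrier in electronic energy above the minimum at the reactant end of the path at ωB97M-V/def2-TZVP//B3LYP-D3(BJ)/def2-SVP in the gas phase that comes to 97.6 kcal/mol. Beside that stands a barrier in electronic energy above the minimum at the reactant end of the path at B3LYP-D3(BJ)/def2-SVP in the gas phase that comes to 87.8 kcal/mol. The blind forecast of 47.0 kcal/mol for the barrier in electronic energy above the minimum at the reactant end of the path at B3LYP-D3(BJ)/def2-SVP in the gas phase was 40.8 kcal/mol too low.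

Over the saddle, the bond to watch is C1-N9. 98% into the stretch of the path in which the bonds change, the electronic energy at B3LYP-D3(BJ)/def2-SVP in the gas phase stands at 21.4 kcal/mol above the minimum at the reactant end of the path; C1-N9 is 1.76 Å long (bond order 0.78), C6-N3 is 1.44 Å long (1.02), C1-N3 is 2.57 Å long (0.04), C6-N9 is 2.43 Å long (0.02). The forecast that N3 would close onto C6 only after N9 had swung across to C1 does not hold: C6-N3 is complete here while C1-N9 is still forming. The point at 98% of that stretch is not the path's end: its energy stands 20.6 kcal/mol above the minimum at the product end of the path. Last comes a reaction energy of 0.8 kcal/mol in electronic energy between the minima at the two ends of the path at B3LYP-D3(BJ)/def2-SVP in the gas phase.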